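Let us put the two partners up and just read them. On the left `Cl[C:2]#[N+:7][O-:8]`: a chlorine sits on C2, C2 is triply bonded to N7, N7 carries the formal positive charge and O8 the formal negative one. On the right `C[C:3](C)=[CH:9]Cl`: C3 carries two methyl groups, C9 carries one hydrogen and one chlorine, and a double bond joins C3 and C9. The product we are heading for is `C[C:3]1(C)[O:8][N:7]=[C:2](Cl)[C@H:9]1Cl`, a ring of five atoms as drawn, with the two methyl groups next to the ring oxygen and the two chlorines on neighbouring carbons.

Now the bookkeeping. C2-C9 forms and O8-C3 forms. C2-N7 drops to a double bond, and C9-C3 drops to a single bond. The reacting atoms C2, N7, O8, C3 and C9 make up a ring of five atoms at the transition state.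

What do we want to know as we walk along the path? Where do the atoms of the two new bonds stand near the reactant end, and what does the energy look like there? Where on the path does the transition state sit, and how high is it? Do the bonds change in one go or in separate episodes? And what do the two new bonds look like near the product end?

Two conventions for the board. For the bonds, bond orders are Wiberg bond orders in the IAO basis and charges are IAO charges. For the energies, what follows is electronic energy at B3LYP-D3(BJ)/def2-SVP in the gas phase wherever nothing else is named, with each barrier counted from the complex of the two partners.

We start near the reactant end and look at the two contacts that are to become bonds: at 4% of the stretch of the path in which the bonds change the electronic energy at B3LYP-D3(BJ)/def2-SVP in the gas phase is 9.2 kcal/mol above the complex of the two partners, with C2-C9 at 2.53 Å (bond order 0.07), O8-C3 at 2.62 Å (0.05).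

Next we look for the top. In the calculation the transition state lies at 25% of the stretch of the path in which the bonds change, and judged by how far the bond changes have come, the transition state is early. The climb itself comes out as a barrier of 12.8 kcal/mol in electronic energy above the complex of the two partners at B3LYP-D3(BJ)/def2-SVP in the gas phase. On the same geometries the second method gives a barrier of 15.6 kcal/mol in electronic energy above the complex of the two partners at ωB97M-V/def2-TZVP//B3LYP-D3(BJ)/def2-SVP in the gas phase.

Then the question of episodes. Here along the path the bonds change in one stage. For each new bond we can also mark its own midpoint: C2-C9 is half changed at 41% of the stretch of the path in which the bonds change, and O8-C3 is half changed at 53% of that stretch.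

Past the top, we keep our eyes on the same two distances and on the energy, now on the product side. There the computed path shows that at 75% of the stretch of the path in which the bonds change the electronic energy at B3LYP-D3(BJ)/def2-SVP in the gas phase is 19.6 kcal/mol below the complex of the two partners, with C2-C9 at 1.63 Å (bond order 0.91), O8-C3 at 1.97 Å (0.62).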